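Look at what sits around the reacting atoms in `[C@H]1(O)C[N:8](CCC#CCCOc2cc(ccc2F)F)[C@H](CO)[C@H]([C@@H]1O)O.c1(F)ccc([CH2:1][Br:7])cc1>>OC[C@@H]1[C@@H](O)[C@H](O)[C@@H](O)C[N@+:8]1(CCC#CCCOc1cc(F)ccc1F)[CH2:1]c1ccc(F)cc1.[Br-:7]`. The substrate has a six-membered ring of five carbons and one nitrogen, and its carbons bear three hydroxyl groups and a hydroxymethyl group. That nitrogen is N8. What does it carry? You count three carbons: two in the ring, one of them bearing the hydroxymethyl group, and one in a chain. Along that chain you meet two methylene groups, a carbon-carbon triple bond, then two methylene groups again, and an oxygen on a difluorophenyl ring. And the other partner? C1 is a methylene carbon that carries Br7 and a phenyl ring with fluorine in the para position.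

Which bonds have to change? N8-C1 forms and C1-Br7 breaks. In the product N8 carries four carbons and a formal positive charge, and Br7 is a bromide anion. As drawn, the step is a substitution of halide by a tertiary amine.

So how long are these two bonds at the transition state? The reactant has a C1-Br7 distance of 1.96 Å at the reactant end of the path. The saddle point shows 1.95 Å for N8-C1 and 2.66 Å for C1-Br7 in the transition structure. And the new bond? The optimised product has N8-C1 at 1.55 Å at the product end of the path.

How far has each bond changed at the saddle point? For this question, note that GFN2-xTB gave both the charges and the Wiberg bond orders. The computation gives a bond order of 0.39 for N8-C1 in the transition state and a bond order of 0.41 for C1-Br7. Which partner gives electrons? The substrate has given up charge at the transition state, and the fluorobenzyl bromide has taken up charge at the transition state.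

Now, how high is the step? The energies and coordinates stem from OrbMol v2, a neural network potential. Here energies are gas-phase free energy (Grimme's treatment of low modes, at 298 K and 1 atm), measured from the separated molecules, unless said otherwise. For this step you get a 44.5 kcal/mol barrier. The path was followed from one initial conformer. The potential imitates ωB97M-V/def2-TZVPD.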